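Let us start at the board with the bonds that change. `Cl/[CH:7]=[CH:4]/[CH:1]=[CH2:3].CC(C)[CH:8]=[O:9]>>CC(C)[C@@H:8]1[CH2:3][CH:1]=[CH:4][C@H:7](Cl)[O:9]1` A chlorinated butadiene meets an aldehyde that carries an isopropyl group, and the drawing ends in a six-membered ring with one oxygen atom in it. Two bonds form, C3-C8 and C7-O9, and none breaks. In the calculation, the reactant end of the path is one complex in which the two partners lie side by side.

The Wiberg bond orders (IAO basis, at B3LYP-D3(BJ)/def2-SVP) of the bonds that change, each at the reactant end of the path, at the transition state and at the product end: C3-C8 0.00, 0.50, 1.00; C7-O9 0.00, 0.33, 1.07; C1-C4 1.09, 1.43, 1.89; C3-C1 1.90, 1.38, 1.03; C4-C7 1.83, 1.43, 1.03; C8-O9 1.90, 1.41, 0.91.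

C3 is the methylene end of the diene and C8 is the carbonyl carbon of the aldehyde; C7 is the diene carbon that bears chlorine, and O9 is the carbonyl oxygen. For these two new bonds we read that of the bonds that form or break, C3-C8, which forms, has come furthest at the transition state, 50% of its change in bond order, and C7-O9, which forms, least, 31%. In the mode that belongs to the single imaginary frequency of 577i cm-1 at the transition state, C3-C8 has the largest share of the stretching of the two forming bonds: 72%.

The IAO charges on the labelled atoms, at B3LYP-D3(BJ)/def2-SVP, in e, again at the reactant end of the path, the transition state and the product end: C3 -0.28, -0.29, -0.26; C1 -0.13, -0.09, -0.12; C4 -0.15, -0.19, -0.17; C7 -0.15, -0.02, 0.12; C8 0.28, 0.17, 0.10; O9 -0.39, -0.46, -0.35.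

C8 sits between the isopropyl group and O9 in the drawing, and the computed charges show that among the labelled atoms C8 has become more negative by 0.11 e on the way to the transition state, more than any other. C7 has chlorine on one side and C4 on the other, and at the other end of our list the largest shift toward positive charge among the labelled atoms on the way to the transition state is C7's: 0.13 e. Added up over the changing bonds that end at one atom, the Wiberg orders at the reactant end of the path, at the transition state and at the product end come to: C8 (C3-C8 and C8-O9): 1.90, 1.91, 1.91, the same within 0.10 at all three; C7 (C7-O9 and C4-C7): 1.83, 1.76, 2.10, at the transition state neither lowest nor highest by as much as 0.10.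

For the endo approach, with its ring of six reacting atoms at the transition state, we write down a 25.4 kcal/mol barrier in electronic energy above the separated molecules at ωB97M-V/def2-TZVP//B3LYP-D3(BJ)/def2-SVP in the gas phase.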